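Two structures and one arrow: `Clc1ccc(/[CH:2]=[CH:8]/[CH2:3][O:4][C:5](C(Cl)(Cl)Cl)=[NH:7])cc1>>Clc1ccc([C@@H:2]([NH:7][C:5](C(Cl)(Cl)Cl)=[O:4])[CH:8]=[CH2:3])cc1`. The forecaster reasoned at the outset that the trichloromethyl group on C5 would make O4 a good leaving partner. As drawn, from left to right, this step is a [3,3]-sigmatropic rearrangement of an allylic imidate to an amide (the Overman type).

On the left, C5 carries the trichloromethyl group, a double bond to N7 and a single bond to O4. O4 is joined to C3, C3 is joined to C8, and C8 has a double bond to C2, which bears the chlorophenyl ring. On the right, N7 is bonded to C2, C5 has a double bond to O4, and the alkene runs from C8 to C3. So N7-C2 forms and O4-C3 breaks, while C5-O4 rises to a double bond and N7-C5 drops to a single bond. In the carbon chain, C3-C8 rises to a double bond and C8-C2 drops to a single bond.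

The forecaster expected the aryl group on C2 to stabilise positive character at that carbon. It pictured a loose transition state with N7 still standing off from C2. The forming bond N7-C2 should then be the longer of the two changing bonds at the saddle point. The forecaster reasoned that both bonds would be only partly made or broken there. It concluded that the geometry would lie between the two minima and that the transition state would be central. For the height of the climb, the forecaster thought that a step of this kind would need sustained heating. It argued that stabilisation at the benzylic carbon should lower the barrier, while the lost conjugation between the aryl ring and the alkene should raise it. It assumed that these two effects would roughly cancel.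

Now to the calculation. The ring of six reacting atoms takes the chair form at the saddle point. How long are the two key bonds there? The product has N7-C2 measuring 1.47 Å at the product end of the path, and the saddle point has N7-C2 measuring 2.26 Å at the transition state. The forecast of 2.25 Å for N7-C2 came out 0.01 Å too short, which counts as a hit. On the oxygen side, the reactant has O4-C3 measuring 1.45 Å at the reactant end of the path, and the saddle point has O4-C3 measuring 2.07 Å at the transition state. The forecast of 2.05 Å for O4-C3 came out 0.02 Å too short, which counts as a hit.

How far have the bonds come at that point? The bond orders are of Wiberg's kind, in the IAO basis and the charges are IAO charges, at B3LYP-D3(BJ)/def2-SVP. The two key bonds stand at a bond order of 0.26 for N7-C2 at the transition state and a bond order of 0.31 for O4-C3. The imidate end of the ring has a bond order of 1.43 for C5-O4 and a bond order of 1.55 for N7-C5. The carbon chain has a bond order of 1.49 for C3-C8 and a bond order of 1.42 for C8-C2. In terms of progress, N7-C2 has made 27% of its change in bond order, and O4-C3 has made 66% of its change in bond order. On average the two forming and breaking bonds stand at 46% of their change in bond order. On the look of the transition state, the blind forecast that the transition state would be central holds: the saddle point is central. O4-C3 is further along than N7-C2 at the transition state, and the step has a synchronicity of 0.59 at the transition state. The path has a single stage. The saddle point carries a single imaginary frequency of 349i cm-1. In that motion, N7-C2 makes up 43% of the stretching of the two forming and breaking bonds in the imaginary mode, and O4-C3 makes up 57% of the stretching of the two forming and breaking bonds in the imaginary mode.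

Now the energies. Unless something else is named, an energy here is an electronic energy at PBE0-D3(BJ)/def2-SVP on geometries from B3LYP-D3(BJ)/def2-SVP in the gas phase, and a barrier is counted from the minimum at the reactant end of the path. Between the two ends of the step the calculation has a reaction energy in electronic energy between the minima at the two ends of the path at PBE0-D3(BJ)/def2-SVP//B3LYP-D3(BJ)/def2-SVP in the gas phase that comes to -13.8 kcal/mol. Then comes the climb itself, a barrier in electronic energy above the minimum at the reactant end of the path at PBE0-D3(BJ)/def2-SVP//B3LYP-D3(BJ)/def2-SVP in the gas phase that comes to 33.0 kcal/mol. The blind forecast of 27.0 kcal/mol for the barrier in electronic energy above the minimum at the reactant end of the path at PBE0-D3(BJ)/def2-SVP//B3LYP-D3(BJ)/def2-SVP in the gas phase came out 6.0 kcal/mol too low.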